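What barrier and what transition state belong to the step `N#Cc1cccc(/[CH:3]=[CH:8]\[CH2:4][O:1][C:5](C(F)(F)F)=[NH:7])c1>>N#Cc1cccc([C@@H:3]([CH:8]=[CH2:4])[NH:7][C:5](C(F)(F)F)=[O:1])c1`?

The forecaster could see the two structures, the bonds that change, the level and the medium; it could see no number of the calculation.

As drawn, from left to right, this step is a [3,3]-sigmatropic rearrangement of an allylic imidate to an amide (the Overman type).

The drawing names the atoms in play. In the reactant the aryl ring with its cyano group sits on C3, C3 is double-bonded to C8, C8 is joined to the methylene carbon C4, and C4 carries O1. O1 is bonded to C5, which bears the trifluoromethyl group and a double bond to N7, and N7 carries one hydrogen. Six atoms thus lie along one chain, from C3 through C8, C4, O1 and C5 to N7. On the way to the product N7-C3 forms and O1-C4 breaks. In the same step C5-O1 rises to a double bond, N7-C5 drops to a single bond, C4-C8 rises to a double bond and C8-C3 drops to a single bond.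

From these structures the forecaster reasoned that the bonds would change in one concerted pericyclic event. It reasoned that nothing ionic would need to leave. The forecaster argued that the conversion of the imidate into the amide would drive the step and make it exothermic. It thought that losing the conjugation between the arene and the alkene would offset part of that gain. The forecaster reasoned that the cis alkene in a chair arrangement would force the aryl group on C3 into a pseudoaxial position. It argued that the trifluoromethyl group would make the imino nitrogen less nucleophilic, which would also slow bond formation. It thought that the aryl ring on C3 would stabilise a partial positive charge at that carbon. The forecaster concluded that the pseudoaxial aryl group and the weakly nucleophilic nitrogen would push the barrier up slightly. The forecaster expected a somewhat dissociative transition state. It expected the breaking bond to be stretched and the forming bond to stay the longer of the two. It argued that the electron-poor nitrogen and the cation-stabilising benzylic carbon would delay full bond formation. With an exothermic step and neither bond fully made or broken, the forecaster concluded that the transition state would be central.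

The barrier comes next. Energies are given in electronic energy at ωB97M-V/def2-TZVP//B3LYP-D3(BJ)/def2-SVP in the gas phase, unless something else is named, and a barrier is counted from the reactant at its lowest located minimum. The calculation gives a barrier in electronic energy above the reactant at its lowest located minimum at ωB97M-V/def2-TZVP//B3LYP-D3(BJ)/def2-SVP in the gas phase that comes to 39.4 kcal/mol. The blind forecast of 28.0 kcal/mol for the barrier in electronic energy above the reactant at its lowest located minimum at ωB97M-V/def2-TZVP//B3LYP-D3(BJ)/def2-SVP in the gas phase was 11.4 kcal/mol too low. For the step as a whole there is a reaction energy in electronic energy between the separate, relaxed molecules of the two sides at ωB97M-V/def2-TZVP//B3LYP-D3(BJ)/def2-SVP in the gas phase that comes to -15.3 kcal/mol.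

The geometry of the saddle point is the next question. The optimised structure has its six reacting atoms lying roughly as in the chair form of cyclohexane. The forming bond is described by N7-C3 measuring 1.46 Å at the product end of the path and N7-C3 measuring 2.26 Å at the transition state. The forecast of 2.35 Å for N7-C3 was 0.09 Å too long, which counts as a hit. On the breaking side the path has O1-C4 measuring 1.45 Å at the reactant end of the path and O1-C4 measuring 2.07 Å at the transition state. The forecast of 1.95 Å for O1-C4 was 0.12 Å too short, which counts as a hit.

Turning from lengths to the bonding itself, the bond orders are of Wiberg's kind, in the IAO basis and the charges are IAO charges, at B3LYP-D3(BJ)/def2-SVP. The forming and breaking bonds carry a bond order of 0.28 for N7-C3 at the transition state and a bond order of 0.31 for O1-C4. Around C5 the ring has a bond order of 1.42 for C5-O1 and a bond order of 1.53 for N7-C5. Along the three-carbon chain stand a bond order of 1.49 for C4-C8 and a bond order of 1.42 for C8-C3.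

The charges belong to the same atoms. The nitrogen shows a charge of -0.41 e on N7 at the reactant end of the path and a charge of -0.46 e on N7 at the transition state. The oxygen shows a charge of -0.36 e on O1 at the reactant end of the path and a charge of -0.43 e on O1 at the transition state. The calculation places a charge of -0.05 e on C4 at the reactant end of the path and a charge of -0.12 e on C4 at the transition state. C3 has a charge of -0.12 e on C3 at the reactant end of the path and a charge of -0.01 e on C3 at the transition state.

How far has each bond come along the path? N7-C3 has made 29% of its change in bond order, and O1-C4 has made 66% of its change in bond order. On average the two forming and breaking bonds stand at 47% of their change in bond order, and the structure has a synchronicity of 0.61 at the transition state. The path runs in one stage, and at the transition state, N7-C3 is less advanced than O1-C4. As for the place of the transition state on the path, the blind forecast that the transition state would be central holds: the transition state is central.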